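`[Pd+:4]<-1(<-[P:6](C)(C)C)([c:3]2ccccc2N(Cc2cc([nH][nH]2)=O)C)(<-[P:5](C)(C)C)<-[CH2:2]=[CH:1]1C(OC)=O`

Next to the metal Pd4 sit the phosphorus atoms P5 and P6, the aryl carbon C3, and the alkene carbons C1 and C2. The whole step runs as follows: `[Pd+:4]<-1(<-[P:6](C)(C)C)([c:3]2ccccc2N(Cc2cc([nH][nH]2)=O)C)(<-[P:5](C)(C)C)<-[CH2:2]=[CH:1]1C(OC)=O>>[Pd+:4]1(<-[P:5](C)(C)C)(<-[P:6](C)(C)C)<-[c:3]2(ccccc2N(C)Cc2[nH][nH]c(c2)=O)[CH2:2][C@@H:1]1C(OC)=O`. What happens here is the shift of an aryl carbon from cationic palladium to a bound alkene. Arrows in the drawing mark ligand atoms that lend electrons to the metal, and arrows from neighbouring carbons stand together for one side-on hold. The neural network potential OrbMol v2 yielded the energies and coordinates. In the starting complex Pd4 holds two trimethylphosphine ligands. The alkene carbon C1 carries a methyl ester, and C2 is a terminal methylene. The aryl ring bonded to the metal through C3 bears, on a neighbouring ring carbon, a tertiary amine nitrogen; that nitrogen holds a methyl group and a methylene linked to a pyrazolone ring. This side chain stands unchanged in both drawings. In the drawing C3-C2 forms while Pd4-C2 breaks, Pd4-C3 loosens, C1-C2 drops from a double to a single bond and Pd4-C1 turns from a dative into a single bond. In the end drawing, C2 is a methylene between C1 and C3, while C1 holds the ester, a hydrogen and the metal, and is a stereocentre.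

The drawing leaves several questions open. Which groups stand opposite each other on Pd4 at the two ends of the step? On Pd4, C3 lies opposite P5 at the start and C1 opposite P6 at the end; rearranged forms were left out. Does the alkene have to turn before the aryl carbon can reach it? The alkene starts near the plane of the other ligands, so no turn from an upright form is in the barrier. Does C3 part from the metal once it has bonded to C2? C3 stays on Pd4 at the end in a looser hold, drawn as an arrow.

How far does C3 travel to meet C2? C3-C2 passes from 2.71 Å through 2.10 Å in the transition structure to 1.53 Å. How firmly does the aryl carbon stay on Pd4 along the way? Pd4-C3 is 2.07 Å in the reactant form and 2.14 Å in the transition structure. What happens to the metal's contact with C2? Pd4-C2 moves from 2.45 Å in the reactant form to 2.40 Å in the transition state and to 2.76 Å in the product form. What of C1, and of its link to C2? Pd4-C1 is 2.16 Å in the transition structure and 2.08 Å in the product form. In the reactant form C1-C2 is 1.35 Å, at the transition state 1.41 Å, in the product form 1.52 Å. How do the phosphines respond on either side of the metal? At the transition state Pd4-P5 reads 2.34 Å; it is 2.42 Å in the reactant form and 2.27 Å in the product form. Pd4-P6 is 2.33 Å at the saddle, against 2.30 Å in the reactant form and 2.42 Å in the product form. What does the angle at the metal do as the aryl carbon approaches the alkene? The angle C3-Pd4-C1 is 103° in the reactant form and 90° at the transition state.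

The energies come next. OrbMol v2 aims to copy ωB97M-V/def2-TZVPD, and a small network taught at this level on like steps corrected the electronic energies. The complex is a singly charged cation, treated without a counterion. The scale is gas-phase electronic energy, from the starting form, unless said otherwise. The path crosses a saddle point 5.1 kcal/mol above the start in electronic energy and presents an activation barrier of 5.5 kcal/mol in free energy (298 K, one atmosphere, low modes treated after Grimme). One starting conformer underlies the barrier. The step ends 22.6 kcal/mol below its start in electronic energy. Thermal terms stem from the uncorrected potential. The free energy of the step at 298 K comes to -20.5 kcal/mol. Just this step of the cycle was calculated.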